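On the left of `COc1ccccc1[C:6]#[C:9][CH2:4][O:5][C:3](C)=[CH2:1]>>COc1ccccc1[C:6]([CH2:1][C:3](C)=[O:5])=[C:9]=[CH2:4]`, C6 carries a benzene ring with a methoxy group on the neighbouring ring carbon, and a triple bond ties C6 to C9. C9 holds the methylene carbon C4, and C4 holds the ether oxygen O5. O5 is bonded to C3, which bears a methyl group and a double bond to the methylene end C1.

Which bonds must change? On the right, C1 is bonded to C6 and O5 is no longer bonded to C4, so C1-C6 forms and O5-C4 breaks. C3-O5 rises to a double bond and C1-C3 drops to a single bond. C4-C9 rises to a double bond and C9-C6 drops to a double bond, so C6, C9 and C4 stand joined by two double bonds in a row. C3 keeps its methyl group. As drawn, from left to right, this step is a propargyl Claisen-type [3,3]-sigmatropic rearrangement to an allene.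

Where do the structures for this step come from? The saddle point and the minima on both sides were optimised at B3LYP-D3(BJ)/def2-SVP, and every other level below is a single point on those geometries. At the saddle point the reacting atoms form a ring of six atoms.

How high is the barrier at the level of those geometries, and what does the whole step release? What follows is electronic energy at B3LYP-D3(BJ)/def2-SVP in the gas phase, with each barrier counted from the reactant at its lowest located minimum, wherever nothing else is named. The calculation gives a barrier of 26.3 kcal/mol in electronic energy above the reactant at its lowest located minimum at B3LYP-D3(BJ)/def2-SVP in the gas phase. Across the step it finds a -25.1 kcal/mol reaction energy in electronic energy between the reactant and the product, each at its lowest located minimum at B3LYP-D3(BJ)/def2-SVP in the gas phase.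

What comes out when only the basis set changes, to B3LYP-D3(BJ)/6-31G(d)? The single point on those structures yields a barrier of 23.8 kcal/mol in electronic energy above the reactant at its lowest located minimum at B3LYP-D3(BJ)/6-31G(d)//B3LYP-D3(BJ)/def2-SVP in the gas phase. Beside it stands a -26.1 kcal/mol reaction energy in electronic energy between the reactant and the product, each at its lowest located minimum at B3LYP-D3(BJ)/6-31G(d)//B3LYP-D3(BJ)/def2-SVP in the gas phase. Going from B3LYP-D3(BJ)/def2-SVP to B3LYP-D3(BJ)/6-31G(d)//B3LYP-D3(BJ)/def2-SVP, in electronic energy in the gas phase, lowers the barrier, counted from the reactant at its lowest located minimum, by 2.5 kcal/mol.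

And with B3LYP-D3(BJ)/def2-TZVP? For the saddle point this single point has a barrier of 25.8 kcal/mol in electronic energy above the reactant at its lowest located minimum at B3LYP-D3(BJ)/def2-TZVP//B3LYP-D3(BJ)/def2-SVP in the gas phase. The two ends of the step are separated by a -23.0 kcal/mol reaction energy in electronic energy between the reactant and the product, each at its lowest located minimum at B3LYP-D3(BJ)/def2-TZVP//B3LYP-D3(BJ)/def2-SVP in the gas phase. Going from B3LYP-D3(BJ)/def2-SVP to B3LYP-D3(BJ)/def2-TZVP//B3LYP-D3(BJ)/def2-SVP, in electronic energy in the gas phase, moves the barrier, counted from the reactant at its lowest located minimum, by 0.5 kcal/mol: the two values count as about the same.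

What does a change of functional give, starting with PBE0-D3(BJ)/def2-SVP? On the same structures the computed result is a barrier of 28.9 kcal/mol in electronic energy above the reactant at its lowest located minimum at PBE0-D3(BJ)/def2-SVP//B3LYP-D3(BJ)/def2-SVP in the gas phase. For the whole step there is a -25.7 kcal/mol reaction energy in electronic energy between the reactant and the product, each at its lowest located minimum at PBE0-D3(BJ)/def2-SVP//B3LYP-D3(BJ)/def2-SVP in the gas phase. Going from B3LYP-D3(BJ)/def2-SVP to PBE0-D3(BJ)/def2-SVP//B3LYP-D3(BJ)/def2-SVP, in electronic energy in the gas phase, raises the barrier, counted from the reactant at its lowest located minimum, by 2.6 kcal/mol.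

What does PBE0-D3(BJ)/def2-TZVP give? Its single point comes to a barrier of 28.5 kcal/mol in electronic energy above the reactant at its lowest located minimum at PBE0-D3(BJ)/def2-TZVP//B3LYP-D3(BJ)/def2-SVP in the gas phase. The step carries a -23.2 kcal/mol reaction energy in electronic energy between the reactant and the product, each at its lowest located minimum at PBE0-D3(BJ)/def2-TZVP//B3LYP-D3(BJ)/def2-SVP in the gas phase. Going from B3LYP-D3(BJ)/def2-SVP to PBE0-D3(BJ)/def2-TZVP//B3LYP-D3(BJ)/def2-SVP, in electronic energy in the gas phase, raises the barrier, counted from the reactant at its lowest located minimum, by 2.2 kcal/mol.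

One level remains, ωB97X-D/def2-TZVP: what stands there? The saddle point lies at a barrier of 32.6 kcal/mol in electronic energy above the reactant at its lowest located minimum at ωB97X-D/def2-TZVP//B3LYP-D3(BJ)/def2-SVP in the gas phase. The ends of the step differ by a -23.5 kcal/mol reaction energy in electronic energy between the reactant and the product, each at its lowest located minimum at ωB97X-D/def2-TZVP//B3LYP-D3(BJ)/def2-SVP in the gas phase. Going from B3LYP-D3(BJ)/def2-SVP to ωB97X-D/def2-TZVP//B3LYP-D3(BJ)/def2-SVP, in electronic energy in the gas phase, raises the barrier, counted from the reactant at its lowest located minimum, by 6.3 kcal/mol.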